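Student: Which bonds change in this step, and how far does its barrier depend on the calculation behind it?

Tutor: Let us start with the groups on and next to the reacting atoms in `C[S:9][O:8][C@H:2](C)[C:4]#[C:6]CC#N>>C[S@:9](=[O:8])[C:6](CC#N)=[C:4]=[CH:2]C`. On the left, C2 is a stereocentre: it bears a methyl group and a hydrogen, and it is bonded to O8 and to C4. C4 is one end of the triple bond C6-C4. The other end, C6, bears a cyanomethyl group. O8 is bonded to S9, and S9 bears a methyl group. The step drawn here, read from left to right, is a [2,3]-sigmatropic rearrangement of a propargylic sulfenate to an allenyl sulfoxide. Now take the changes one at a time. C2-O8 breaks, and C6-S9 forms. The triple bond C6-C4 becomes a double bond, and C4-C2 rises to a double bond, which makes C4 the central carbon of an allene. O8-S9 rises to a double bond, and S9 is now the stereocentre, bearing O8, its methyl group and C6.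

Gas phase, electronic energies, barriers from the reactant at its lowest located minimum; the geometries come from B3LYP-D3(BJ)/def2-SVP. The barrier of this step: 21.9 kcal/mol at B3LYP/def2-SVP; 18.6 kcal/mol at B3LYP-D3(BJ)/def2-SVP; the move, -3.3 kcal/mol. Eight of ten of the 138 steps of its class computed alike show a move between -3.9 kcal/mol and -0.5 kcal/mol, with a median of -2.6 kcal/mol: this step lies inside that span. For a next step of this class computed alike, add the class's median to its barrier at B3LYP/def2-SVP and allow 2.1 kcal/mol either way for the barrier at B3LYP-D3(BJ)/def2-SVP: no fewer than eight of ten counted steps lay within the allowance. The bare distance between this step's two barriers is 3.3 kcal/mol; once the median is added the distance is 0.7 kcal/mol (the sum: 19.3 kcal/mol): within the allowance. This step is not among the 138 steps counted.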